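Which bonds have to be made and broken in `COB(OC)[C@H]1C[C@H:4]2[CH:1]=[N:2][C@:3]1(C)[N:7]=[N:9]2>>COB(OC)[C@H]1C[CH:4]=[CH:1][N:2]=[C:3]1C.[N:9]#[N:7]`? C3-N7 and N9-C4 break, and every other change is one of bond order between atoms already joined.

The step drawn here, read from left to right, is a retro-Diels-Alder loss of dinitrogen from the bicyclic adduct of an azine and an alkene.

How is the reactant built? C3 and C4 are the bridgeheads of a bicycle with three bridges of two atoms each. One bridge is C1 and N2, joined by a double bond. Another is N7 and N9, also joined by a double bond. The third is a methylene carbon on C4, bonded to a ring carbon on C3, and that ring carbon bears a boron atom with two methoxy groups.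

What sits at the reacting atoms? C3 carries a methyl group and no hydrogen, while C4 and C1 carry one hydrogen each.

What is new in the products? N7 and N9 leave as dinitrogen, with N7-N9 now a triple bond. In the six-membered ring that remains, C3-N2 rises to a double bond, C4-C1 rises to a double bond, and C1-N2 drops to a single bond.

Barriers from the reactant at its lowest located minimum, in electronic energy, in the gas phase, on geometries optimised at B3LYP-D3(BJ)/def2-SVP. This step's barrier reads 8.1 kcal/mol at B3LYP/def2-SVP and 7.9 kcal/mol at B3LYP-D3(BJ)/def2-SVP, a move by -0.2 kcal/mol. Over 376 steps of the class, computed alike, that change has a median of +0.3 kcal/mol; its middle eight tenths run from +0.1 kcal/mol to +0.6 kcal/mol: this step lies under the lower end of that span. A small median move, +0.3 kcal/mol: the allowance is what to mind; what carries over to a next step computed alike is the barrier at B3LYP/def2-SVP plus the class's median, with an allowance of 0.3 kcal/mol, as an estimate of the barrier at B3LYP-D3(BJ)/def2-SVP: in the class itself that held for eight of ten or more of the steps. Taken as it is, this step's barrier at B3LYP/def2-SVP misses the one at B3LYP-D3(BJ)/def2-SVP by 0.2 kcal/mol; with the median added it reads 8.4 kcal/mol and misses by 0.5 kcal/mol: outside the allowance; on this step the median added makes the miss larger, not smaller. This step is itself among the 376 steps counted.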